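How far is the barrier of this step corrected, which way, and what margin do I keep for a further step of its class?

Begin with the ring of atoms in which the bonds change: at the saddle point of `C[CH:9]1NC(N)[C:1]1=O.[OH2:8]>>C[CH2:9]NC(N)[C:1](=O)[OH:8]`, it is a ring of four atoms, C9, C1, O8 and H8. What changes in this step is this: a carbon-hydrogen bond forms, a carbon-oxygen bond forms, a carbon-carbon bond breaks and a hydrogen-oxygen bond breaks; the class of this step holds steps that start from two molecules, taken from a public data set and computed anew, that share one pattern of such changes with it. In the steps of one class the same bonds change and the same ones share an atom; the members have at most 10 non-hydrogen atoms.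

Now look at the molecules. The ketone `C[CH:9]1NC(N)[C:1]1=O` holds its carbonyl carbon, C1, in a four-membered ring of three carbons and one nitrogen. C1 is bonded to C9 and to the ring carbon that bears an amino group and a hydrogen. C9 bears a methyl group and a hydrogen, and its other ring bond goes to the nitrogen, which carries a hydrogen of its own. The second molecule is water, `[OH2:8]`, with O8 bonded to H8 and to one further hydrogen.

In this one step the ring bond C9-C1 breaks, and O8-H8 breaks in the water molecule. C1-O8 forms, joining the water oxygen to the carbonyl carbon, and C9-H8 forms, placing a hydrogen from water on the methyl-bearing ring carbon. The product `C[CH2:9]NC(N)[C:1](=O)[OH:8]` is an open chain: C1 is now the carbon of a carboxylic acid group with O8 as its hydroxyl oxygen, and C9 is the methylene carbon of an ethyl group on the nitrogen.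

The two barriers are taken from the separated molecules; one level serves throughout, B3LYP-D3(BJ)/def2-SVP, for geometries and harmonic frequencies too; free energies are for ideal gases at 1 atm each, 298.15 K; in this class two molecules meet at the saddle point. Three terms lead from the electronic barrier to the free energy of activation: zero-point energy, thermal enthalpy, and minus the temperature times the entropy, each as a change. This step's barrier is 40.5 kcal/mol in electronic energy and 51.0 kcal/mol in free energy: a correction of +10.5 kcal/mol. The entropy term alone comes to +12.1 kcal/mol: at the saddle point two molecules move as one unit, and free motion has turned into vibration. Counted over 66 of the class's steps, the correction has a median of +7.8 kcal/mol; the middle four fifths reach from +6.5 kcal/mol to +9.8 kcal/mol; the step told here lies over that range. A margin of 2.0 kcal/mol around the electronic barrier plus 7.8 kcal/mol took in at least four in five of these steps: keep it for a further step. 40.5 kcal/mol plus 7.8 kcal/mol makes 48.3 kcal/mol; computed: 51.0 kcal/mol; the gap, 2.7 kcal/mol, lies outside the margin. With the geometries unchanged, a better level, ωB97M-V/def2-TZVP, gives this step an electronic barrier of 51.7 kcal/mol.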